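In the ketone `C[C@H:7]1[CH:8]=[C:6](C2CC2)[CH2:4][C:3]1=[O:5]`, C7 bears a methyl group and one hydrogen, and C6 bears a cyclopropyl group. C8 bears one hydrogen, C4 bears two, and C3 bears nothing beyond its oxygen, O5. The ring of this ketone has five members. Read round the ring, the atoms run from C3 to C7, on to C8, C6 and C4, and back to C3. The carbonyl carbon C3 therefore has two ring neighbours: C7, which carries the methyl group and is the one stereocentre of the molecule as drawn, and C4, a methylene carbon with no further group. The cyclopropyl group sits on C6, which is bonded directly to C4 and to C8, and so stands one atom away from C3 on the C4 side. The drawn double bond of the ring joins C8 and C6.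

The step as drawn is `C[C@H:7]1[CH:8]=[C:6](C2CC2)[CH2:4][C:3]1=[O:5]>>C/[CH:7]=[CH:8]/[C:6](C1CC1)=[CH2:4].[C-:3]#[O+:5]`.

As drawn, from left to right, this step is a cheletropic loss of carbon monoxide from a cyclic ketone to a diene.

Two bonds break, C7-C3 and C4-C3, and these are the two ring bonds at the carbonyl carbon. No bond forms between atoms that are apart in the ketone; each remaining change lies between atoms already bonded there. C3 departs with O5 as carbon monoxide, `[C-:3]#[O+:5]`, in which C3-O5 is drawn as a triple bond, with a formal negative charge on C3 and a formal positive charge on O5. The five-membered ring is gone, and what stays behind is the open-chain diene `[CH2:4]=[C:6](/[CH:8]=[CH:7]/C)C1CC1`. In this diene, C7-C8 rises to a double bond. C6-C4 rises to a double bond as well. C8-C6 drops to a single bond, and it now links the two double bonds. The termini of the diene are C4, a methylene end, and C7, which keeps its methyl group and its one hydrogen but is no longer a stereocentre. The C7-C8 double bond is drawn trans. The cyclopropyl group stays on C6, an inner carbon of the diene, and its own ring is the same on both sides of the arrow.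

How far a bond has come means the share that it has made of its change in Wiberg bond order between the path's two ends; energies are electronic, at B3LYP-D3(BJ)/def2-SVP, in the gas phase, counted from the minimum at the reactant end of the path. 52.8 kcal/mol up to the saddle point, +28.7 kcal/mol from end to end of the path. The saddle point has C7-C3 at 2.16 Å (bond order 0.38) and C4-C3 at 2.08 Å (bond order 0.43). There the two breaking bonds have come 58% of their way on the mean; in its class, 333 steps computed alike, the median is 58% and eight of ten lie between 56% and 60%: this step lies inside that span. Up to a reaction energy of +28.4 kcal/mol, their median, these steps make up the less uphill half, with saddle points at a median of 57%; the other half at 58%: within a point of each other: in this class the two halves do not part; this step is of the more uphill half. Three classes, computed alike and ordered by their median reaction energies, each with that median and, behind it, the median of how far the bonds have come at its saddle points: a 1,3-dipolar cycloaddition of an azomethine imine to an alkene, 120 steps: -37.5 kcal/mol, 31%; a transfer of two hydrogens from formic acid to an imine, drawn as one step, 37 steps: -17.3 kcal/mol, 50%; this step's class, 333 steps: +28.4 kcal/mol, 58%. Within 2 points of the median of this step's class: there lie eight of ten or more of its steps, and so much a next step of the class has to allow for.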